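Groups on the reacting atoms in `C=[C:3](/[C:4](O)=[CH:7]\[CH3:5])[CH2:9]C>>C[CH3:9].C=[C:3]=[C:4](O)[CH:7]=[CH2:5]`, as drawn: C3 carries a terminal methylene through a double bond and an ethyl group through C9, C4 carries a hydroxyl group, C7 carries one hydrogen, and C5 is a methyl carbon with H5 as one of its three hydrogens.

Its class: steps of two public data sets, computed anew, in which bonds between the same elements form, break and change their order in the same pattern.

The reactant is an open-chain enol and also a conjugated diene: its two double bonds, terminal methylene to C3 and C4 to C7, are joined by the single bond C4-C3. The ethyl group is C9, a methylene carbon bonded to C3, plus a terminal methyl. The molecule carries no formal charge. The hydroxyl group stays on C4 throughout, and the terminal methylene on C3 and the methyl on C9 stay as drawn.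

One molecule goes in and two come out. H5 moves from C5 to C9: C5-H5 breaks and C9-H5 forms. C9-C3 breaks as well, and that takes the ethyl group off C3, so C9 now bears the former H5 and the fragment leaves as ethane. Along the five-carbon chain that remains, C5-C7 rises to a double bond, which makes C5 a new terminal methylene and gives a vinyl group on C4. C4-C7 drops to a single bond. C4-C3 rises to a double bond, so C3 now bears two double bonds and is the centre of an allene unit, with the hydroxyl group at one end of it. That product is `C=[C:3]=[C:4](O)[CH:7]=[CH2:5]`. At the saddle point the reacting atoms H5, C5, C7, C4, C3 and C9 form a ring of six atoms.

Electronic energies in the gas phase, barriers from the minimum at the reactant end of the path; both levels on geometries from B3LYP-D3(BJ)/def2-SVP.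

93.5 kcal/mol at M06-2X/def2-TZVP, 94.3 kcal/mol at ωB97M-V/def2-TZVP: this step's barrier moves by +0.8 kcal/mol between the two.

The 30 steps of its class computed alike show +1.0 kcal/mol in the median for that change, eight of ten between +0.4 kcal/mol and +1.8 kcal/mol: this step lies inside that span.

The barrier at M06-2X/def2-TZVP with the class's median added came within 0.8 kcal/mol of the barrier at ωB97M-V/def2-TZVP in eight of ten or more of these steps: allow for as much on a next step of the class.

On this step itself 93.5 kcal/mol with the median added gives 94.5 kcal/mol, 0.2 kcal/mol from the 94.3 kcal/mol at ωB97M-V/def2-TZVP: within that allowance; taken as it is, the barrier at M06-2X/def2-TZVP misses that at ωB97M-V/def2-TZVP by 0.8 kcal/mol; this step is one of the 30 steps counted.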